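`CC[CH:4]=[N+:7]=[N-:9].O=[N+]([O-])c1cccc(C[C:6]#[CH:3])c1`

The ring in which the bonds change holds five atoms at the saddle point, C4, N7, N9, C3 and C6, and the step that passes through it is drawn as `CC[CH:4]=[N+:7]=[N-:9].O=[N+]([O-])c1cccc(C[C:6]#[CH:3])c1>>CC[C@H:4]1[N:7]=[N:9][CH:3]=[C:6]1Cc1cccc([N+](=O)[O-])c1`. C4, N7 and N9 make up the chain of `CC[CH:4]=[N+:7]=[N-:9]`, with an ethyl group and a hydrogen on C4. C6 and C3 are the two carbons of the triple bond in `[CH:3]#[C:6]Cc1cccc([N+](=O)[O-])c1`: C3 is the terminal carbon with its hydrogen, and C6 bears the methylene group that leads to the ring with the nitro group. As drawn, from left to right, this step is a 1,3-dipolar cycloaddition of a diazo compound to an alkyne.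

Which bonds does the drawing ask for? Two bonds form, C4-C6 and N9-C3, and they join the ends of the chain to the two carbons of the triple bond. C4-N7 drops to a single bond. C6-C3 is triple on the left of the drawing and double on the right.

On which structures do the energies rest? The saddle point and the minima on both sides were optimised at B3LYP-D3(BJ)/def2-SVP in the gas phase, and every other level below is a single point on those geometries.

How high is the barrier at the level of the optimisation? Energies are given in electronic energy at B3LYP-D3(BJ)/def2-SVP in the gas phase and a barrier is counted from the separated molecules, unless something else is named. The calculation gives a 9.0 kcal/mol barrier at B3LYP-D3(BJ)/def2-SVP in the gas phase, in electronic energy, above the separated molecules. And what does the step as a whole come to? For the two sides it finds a -58.1 kcal/mol reaction energy at B3LYP-D3(BJ)/def2-SVP in the gas phase, in electronic energy, between the separate, relaxed molecules of the two sides.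

What does another level give for this saddle point? Take M06-2X/6-311+G(d,p) next. On those geometries it yields a 12.1 kcal/mol barrier at M06-2X/6-311+G(d,p)//B3LYP-D3(BJ)/def2-SVP in the gas phase, in electronic energy, above the separated molecules. For the two sides of the step there stands a -57.7 kcal/mol reaction energy at M06-2X/6-311+G(d,p)//B3LYP-D3(BJ)/def2-SVP in the gas phase, in electronic energy, between the separate, relaxed molecules of the two sides. What is the shift against the geometry's own level? From B3LYP-D3(BJ)/def2-SVP to M06-2X/6-311+G(d,p)//B3LYP-D3(BJ)/def2-SVP the barrier, counted from the separated molecules, rises by 3.1 kcal/mol; both barriers are in electronic energy in the gas phase.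

The next level keeps that functional and takes another basis set. On the same geometries M06-2X/def2-TZVP yields a 14.4 kcal/mol barrier at M06-2X/def2-TZVP//B3LYP-D3(BJ)/def2-SVP in the gas phase, in electronic energy, above the separated molecules. The two sides of the step are then separated by a -54.9 kcal/mol reaction energy at M06-2X/def2-TZVP//B3LYP-D3(BJ)/def2-SVP in the gas phase, in electronic energy, between the separate, relaxed molecules of the two sides. From B3LYP-D3(BJ)/def2-SVP to M06-2X/def2-TZVP//B3LYP-D3(BJ)/def2-SVP the barrier, counted from the separated molecules, rises by 5.4 kcal/mol; both barriers are in electronic energy in the gas phase.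

The last level returns to the basis set met at the start of this survey and takes another functional. On the same geometries ωB97X-D/6-311+G(d,p) yields a 12.5 kcal/mol barrier at ωB97X-D/6-311+G(d,p)//B3LYP-D3(BJ)/def2-SVP in the gas phase, in electronic energy, above the separated molecules. For the two sides the calculation has a -61.1 kcal/mol reaction energy at ωB97X-D/6-311+G(d,p)//B3LYP-D3(BJ)/def2-SVP in the gas phase, in electronic energy, between the separate, relaxed molecules of the two sides. From B3LYP-D3(BJ)/def2-SVP to ωB97X-D/6-311+G(d,p)//B3LYP-D3(BJ)/def2-SVP the barrier, counted from the separated molecules, rises by 3.5 kcal/mol; both barriers are in electronic energy in the gas phase.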